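We draw the whole molecule on the board first: `O=C(C[S:5][c:9]1ncn[cH:6][c:4]1-[c:3]1[cH:1]ccc2ccc[cH:10][c:8]21)Nc1ccccc1[N+](=O)[O-]`. We start at the far end, with the nitro group on its benzene ring, and step from the ring carbon beside it onto the amide nitrogen. From there our marker passes the carbonyl carbon and a methylene carbon, reaches S5, and enters the pyrimidine ring at C9. One step along that ring brings us to C4, and from C4 a single bond runs out to C3 of the naphthalene. That bond, C4-C3, is the one we watch as the naphthalene swings against the pyrimidine. What happens here is a rotation around the bond that joins two aromatic rings, by way of the flat form. Next to the axis, C8 belongs to a fused ring, C1 bears a hydrogen, C9 bears a sulfur substituent and C6 bears a hydrogen. The source of geometries and energies is a neural network potential named OrbMol v2.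

Before any result was opened, the forecaster saw only the drawing and the motion, and took the rings at the start to stand close to perpendicular, since a planar arrangement was penalised on both sides and little was gained between the rings. Some tilting seemed likely, as the flexible side chain could bring its amide or aryl groups against the naphthalene face. The forecaster judged this passage the easier of the two, with the sulfur meeting only H1 and the little H6 meeting the peri hydrogen H10, whereas the other route would push sulfur into H10. Both contacts still counted as real: the H6 to H10 contact alone recalled the strain in phenylnaphthalene, and sulfur against H1 added to it. The long carbon-sulfur bond, the soft sulfur atom and in-plane splaying of the bonds were taken to relieve part of that cost, and the thioether could turn its side chain away from the contact. On that reckoning the forecaster settled on a figure for the barrier.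

We set the forecast aside and open the calculation. The potential stands in for ωB97M-V with def2-TZVPD. How do the rings stand as we go through the frames of the turn? Before the turn the twist about C4-C3 is about 80°, at the saddle point 6°, after the turn about 65°. On the twist at the start the forecaster named 77°, which is about 3° too narrow. Now we mark the passage itself on the board. At the transition state C9 faces C1 and C6 faces C8. The torsion angle C9-C4-C3-C8 measures 169° in the transition state. How tight do the edges get? Where C9 passes C1, S5···H1 closes to 2.25 Å in the transition state; on the edge where C6 faces C8, the closest contact at the saddle point is H6···H10 at 1.76 Å. What do the axis and its angles do meanwhile? C4-C3 keeps the value 1.49 Å from start to end, while the angle C4-C3-C8 is 120° before the turn, 125° in the transition structure and 121° after the turn. Then we write the energies beside the frames. Values are gas-phase electronic energy, measured from the starting minimum. The whole turn costs a barrier of 20.6 kcal/mol. The path was followed from one starting conformer. The guess for the barrier, 15.0 kcal/mol, turned out 5.6 kcal/mol too low. Do we end where we began? End minus start is 0.5 kcal/mol, too little to call one the lower. The passage with C9 facing C8 was not computed.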